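We have two bonds to make in `C[N+:2](=[CH2:9])[CH2-:7].C[C:3]#[C:5]c1c(F)c(F)c(F)c(F)c1F>>C[N:2]1[CH2:9][C:3](C)=[C:5](c2c(F)c(F)c(F)c(F)c2F)[CH2:7]1`: C9-C3 and C7-C5. Let us read the drawing slowly. C9 and C7 are the two carbon ends of `[CH2:9]=[N+:2]([CH2-:7])C`, with N2 between them. C3 carries a methyl group and C5 carries the aryl ring. No bond has to break outright. C9-N2 drops to a single bond, and C3-C5 is drawn triple on the left and double on the right. Once both new bonds stand, N2, C9, C3, C5 and C7 make a ring of five atoms.

Now the one change on the board. We keep `[CH2:9]=[N+:2]([CH2-:7])C` and the methyl group on C3, and we swap the pentafluorophenyl group of `C[C:3]#[C:5]c1c(F)c(F)c(F)c(F)c1F` for the 4-bromophenyl group of `C[C:3]#[C:5]c1ccc(Br)cc1`. The swap sits on C5, an atom that gains a bond, and C3 is its direct neighbour. That leaves us several questions. What does the swap do to the barrier? What happens to C7-C5, the new bond at the very atom that carries the group? What happens to C9-C3, one atom away? And where does each path end?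

A word on the energies: what follows is electronic energy at ωB97M-V/def2-TZVP on geometries from B3LYP-D3(BJ)/def2-SVP in the gas phase, with each barrier counted from the complex of the two partners, wherever nothing else is named. On the barrier itself, going from the pentafluorophenyl member to the 4-bromophenyl member raises the barrier in electronic energy above the complex of the two partners at ωB97M-V/def2-TZVP//B3LYP-D3(BJ)/def2-SVP in the gas phase by 1.9 kcal/mol, from 3.8 kcal/mol to 5.7 kcal/mol.

Let us put the two saddle points next to each other, starting at the atom that carries the group. C7-C5 at the transition state of the pentafluorophenyl member, 2.67 Å, is longer than that bond at the transition state of the 4-bromophenyl member, 2.62 Å.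

Now we set each member's two new bonds against one another. Here C7-C5 at the transition state of the pentafluorophenyl member, 2.67 Å, is longer than C9-C3, 2.43 Å, and C7-C5 at the transition state of the 4-bromophenyl member, 2.62 Å, is longer than C9-C3, 2.43 Å.

How far have the bonds come, and how evenly do they change? We need one definition here: by bond order is meant the Wiberg bond order in the IAO basis, at B3LYP-D3(BJ)/def2-SVP. The two members are about the same in the C9-C3 distance, the mean share of their change in bond order that the two forming bonds have made and the synchronicity, all at the transition state. On the position along the path, the transition state is early in both members.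

We move to the other end of the path, where the ring stands closed. The reaction energy in electronic energy between the minima at the two ends of the path at ωB97M-V/def2-TZVP//B3LYP-D3(BJ)/def2-SVP in the gas phase for the pentafluorophenyl member, -81.5 kcal/mol, is lower than that for the 4-bromophenyl member, -80.3 kcal/mol.

Before we put the pen down, we read each barrier again from the calculation behind the geometries. The pentafluorophenyl member has a barrier of 2.5 kcal/mol in electronic energy above the complex of the two partners at B3LYP-D3(BJ)/def2-SVP in the gas phase for the pentafluorophenyl member. The 4-bromophenyl member has a barrier of 4.4 kcal/mol in electronic energy above the complex of the two partners at B3LYP-D3(BJ)/def2-SVP in the gas phase for the 4-bromophenyl member.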